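The azide `COC(=O)C[N:9]=[N+:1]=[N-:4]` has a methylene group on N9, and that methylene carries a methyl ester group, while N4 stands at the open end of the chain. The alkene `CNC(=O)[CH:6]=[CH2:5]` has a methylamide carbonyl group on C6 and two hydrogens on C5. Drawn whole, the step is `COC(=O)C[N:9]=[N+:1]=[N-:4].CNC(=O)[CH:6]=[CH2:5]>>CNC(=O)[C@@H:6]1[N:4]=[N:1][N:9](CC(=O)OC)[CH2:5]1`. The step drawn here, read from left to right, is a 1,3-dipolar cycloaddition of an azide to an alkene. In the azide chain N1 stands between N9 and N4; it carries the formal plus charge, and N4 carries the formal minus charge. Two bonds form. N9-C5 is a new bond from the substituted end of the azide to the methylene end of the alkene, and N4-C6 is a new bond from the open end of the azide to the carbon that holds the amide. N9-N1 drops to a single bond, and C5-C6 drops to a single bond. The product `CNC(=O)[C@@H:6]1[N:4]=[N:1][N:9](CC(=O)OC)[CH2:5]1` is an uncharged molecule built on a five-membered ring of N4, N1, N9, C5 and C6. C6 holds four different groups, the hydrogen, the amide carbon, C5 and N4, and the product is drawn with one configuration there. The geometries are those optimised in the gas phase, and a solvent model enters by single-point energies on them; a barrier is counted from the separated molecules; one level serves throughout, B3LYP-D3(BJ)/def2-SVP, and the energies are electronic. This step's barrier is 5.9 kcal/mol in the gas phase and 8.1 kcal/mol in a conductor-like polarizable continuum model of toluene: a change of +2.2 kcal/mol. With 759 steps of this class counted, the median of the shifts is +0.9 kcal/mol, and +0.4 kcal/mol to +1.6 kcal/mol is the span of eight in ten; this step, itself counted, lies above that span. Turning to a further step of this class, add 0.9 kcal/mol to the value in the gas phase, and the result estimates that step's barrier in the conductor-like model of toluene, plus or minus 0.7 kcal/mol, the span's greatest distance from the median; no error of a continuum model is in that margin, only the spread of the shift; the margin of this class is larger than half of its median shift (0.7 kcal/mol against 0.9 kcal/mol): in eight of ten counted steps the barrier shifts the same way, by +0.4 kcal/mol at one end and +1.6 kcal/mol at the other. Carried out on this step, the rule gives 5.9 kcal/mol plus 0.9 kcal/mol, that is 6.8 kcal/mol; the barrier computed in the conductor-like model of toluene is 8.1 kcal/mol, so that 1.3 kcal/mol lies between the two, outside the margin; with nothing added the gap would be 2.2 kcal/mol. On the same geometries the more reliable ωB97M-V/def2-TZVP gives this step a gas-phase barrier of 13.2 kcal/mol.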